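The question is how high the barrier of the step `[BH3-:9][NH3+:7].COc1ccccc1C[CH:6]=[O:4]>>[BH2:9][NH2:7].COc1ccccc1C[CH2:6][OH:4]` is and from where that height is counted.

On the left, B9 and N7 are bonded to each other, H9 sits on B9 and H7 sits on N7. C6 is an aldehyde carbon: it carries O4, one hydrogen and a methylene group. That methylene group leads to a benzene ring, and the neighbouring ring carbon carries a methoxy group. Four bonds are drawn as changing. H7-N7 and B9-H9 break, while H7-O4 and H9-C6 form. C6-O4 drops to a single bond. The step drawn here, read from left to right, is a transfer of two hydrogens from an amine borane to a carbonyl group.

From the structures one would expect H9 to move to C6 as a hydride and H7 to move to O4 as a proton. The forecaster reasoned that the alkyl group on C6 would make that carbon less electrophilic and would push the barrier up. The forecaster judged that reducing the carbonyl double bond should release much energy. It thought that forming the aminoborane from the adduct would cost some energy, so the net change should be clearly exothermic.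

Now to the height of the saddle point. Energies are given in electronic energy at ωB97M-V/def2-TZVP//B3LYP-D3(BJ)/def2-SVP in the gas phase, unless something else is named, and a barrier is counted from the separated molecules. The calculation gives a barrier in electronic energy above the separated molecules at ωB97M-V/def2-TZVP//B3LYP-D3(BJ)/def2-SVP in the gas phase that comes to 4.9 kcal/mol. The blind forecast of 22.0 kcal/mol for the barrier in electronic energy above the separated molecules at ωB97M-V/def2-TZVP//B3LYP-D3(BJ)/def2-SVP in the gas phase came out 17.1 kcal/mol too high.

That figure is bare electronic energy, and the other kinds of energy follow from it in turn. Zero-point energy brings a barrier in electronic energy with zero-point energy above the separated molecules at ωB97M-V/def2-TZVP//B3LYP-D3(BJ)/def2-SVP in the gas phase that comes to 4.6 kcal/mol. Enthalpy then yields a barrier in enthalpy above the separated molecules at ωB97M-V/def2-TZVP//B3LYP-D3(BJ)/def2-SVP in the gas phase that comes to 3.5 kcal/mol.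

The free energy of activation is the free-energy difference between the saddle point and the starting state, the quantity that enters a rate constant. The harmonic treatment leads to a barrier in free energy (harmonic, 1 atm) above the separated molecules at ωB97M-V/def2-TZVP//B3LYP-D3(BJ)/def2-SVP in the gas phase that comes to 15.8 kcal/mol. Grimme's treatment of the low modes leads to a barrier in free energy (low modes after Grimme, 1 atm) above the separated molecules at ωB97M-V/def2-TZVP//B3LYP-D3(BJ)/def2-SVP in the gas phase that comes to 16.7 kcal/mol. A change of standard state in the harmonic treatment brings a barrier in free energy (harmonic, 1 M) above the separated molecules at ωB97M-V/def2-TZVP//B3LYP-D3(BJ)/def2-SVP in the gas phase that comes to 13.9 kcal/mol. The same change with the low modes after Grimme brings a barrier in free energy (low modes after Grimme, 1 M) above the separated molecules at ωB97M-V/def2-TZVP//B3LYP-D3(BJ)/def2-SVP in the gas phase that comes to 14.8 kcal/mol.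

The zero can also be moved. The two partners may start as separate molecules or as the complex that they form. Counted from the complex of the two partners the barrier in electronic energy at B3LYP-D3(BJ)/def2-SVP in the gas phase is 14.2 kcal/mol higher than counted from the separated molecules. The depth of the complex is no sharp number here: in a double-zeta basis close partners borrow each other's basis functions, and that lowers both the complex and the transition state by a few kcal/mol against the separated molecules. With the complex as the zero, the final level of the calculation has a barrier in electronic energy above the complex of the two partners at ωB97M-V/def2-TZVP//B3LYP-D3(BJ)/def2-SVP in the gas phase that comes to 15.9 kcal/mol. Its free-energy counterpart is a barrier in free energy (low modes after Grimme, 1 atm) above the complex of the two partners at ωB97M-V/def2-TZVP//B3LYP-D3(BJ)/def2-SVP in the gas phase that comes to 15.5 kcal/mol.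

Last comes where the step leads. The path closes with a reaction energy in electronic energy between the minima at the two ends of the path at ωB97M-V/def2-TZVP//B3LYP-D3(BJ)/def2-SVP in the gas phase that comes to -18.5 kcal/mol. The geometry level returns a reaction energy in electronic energy between the minima at the two ends of the path at B3LYP-D3(BJ)/def2-SVP in the gas phase that comes to -17.0 kcal/mol. The two sides as separate molecules show a reaction energy in electronic energy between the separate, relaxed molecules of the two sides at ωB97M-V/def2-TZVP//B3LYP-D3(BJ)/def2-SVP in the gas phase that comes to -24.7 kcal/mol. The blind forecast of -12.0 kcal/mol for the reaction energy in electronic energy between the separate, relaxed molecules of the two sides at ωB97M-V/def2-TZVP//B3LYP-D3(BJ)/def2-SVP in the gas phase came out 12.7 kcal/mol too high.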